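`COc1ccc(/[CH:8]=[CH:3]/[CH2:2][B:9](Cl)Cl)cc1`

Two chlorines sit on B9, and B9 sits on the methylene carbon C2. Next to C2 stands C3, joined by a double bond to C8, and C8 carries a benzene ring with a methoxy group at the opposite ring position. The step as drawn is `COc1ccc(/[CH:8]=[CH:3]/[CH2:2][B:9](Cl)Cl)cc1>>COc1ccc([C@@H:8]([CH:3]=[CH2:2])[B:9](Cl)Cl)cc1`.

On the right of the arrow, B9 sits on C8, which still carries the ring, and C2 is the terminal carbon of a double bond to C3. B9-C8 forms and B9-C2 breaks. C2-C3 rises to a double bond, and C3-C8 drops to a single bond. As drawn, from left to right, this step is a 1,3-borotropic shift of an allylboron compound.

From these structures one would expect a single cyclic rearrangement. The forecaster reasoned that no charges would separate and nothing would leave, so the path should run in one stage. The forecaster pictured one motion in which the old bond would lengthen and the new one would shorten, so the two changes should run together. In the forecaster's view the ring on C8 would lose its conjugation with the double bond, so the step should be uphill and the transition state should be late. The forecaster reasoned that the chlorines would damp the acidity of boron (probably a mistake: despite their π donation, they usually make boron more Lewis acidic than alkyl groups do), and it expected that supposed damping to add to the barrier.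

Now the path. The level is B3LYP-D3(BJ)/def2-SVP in the gas phase and the energies are given in electronic energy, unless something else is named; a barrier is counted from the minimum at the reactant end of the path. By bond order is meant the Wiberg bond order in the IAO basis, by charge the IAO charge.

How many stages does the path have? The blind forecast that the path would run in one stage holds: the path has a single stage.

The atom to watch on the way is B9, which holds both changing bonds, B9-C8 and B9-C2. 50% into the stretch of the path in which the bonds change, the electronic energy at B3LYP-D3(BJ)/def2-SVP in the gas phase stands at 24.7 kcal/mol above the minimum at the reactant end of the path; B9-C8 is 1.85 Å long (bond order 0.51), B9-C2 is 1.77 Å long (0.66).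

Where does the transition state lie? The transition state lies at 58% of the stretch of the path in which the bonds change. The blind forecast that the transition state would be late does not hold: judged by how far the bond changes have come at the transition state, 58% on average (under 40% early, over 60% late), the transition state is central; the per cent of the stretch says where it lies on the way, which is another measure.

Do the two bonds at B9 change together or one after the other? The blind forecast that the two bonds would change together along the path has the numbers leaning against it: midway through the stretch they put the forming of B9-C8 ahead of the breaking of B9-C2, though not by enough on every measure for a firm call.

How high is the saddle point? The calculation gives a 22.4 kcal/mol barrier in electronic energy above the minimum at the reactant end of the path at ωB97M-V/def2-TZVP//B3LYP-D3(BJ)/def2-SVP in the gas phase. The path itself shows a 26.2 kcal/mol barrier in electronic energy above the minimum at the reactant end of the path at B3LYP-D3(BJ)/def2-SVP in the gas phase. The blind forecast of 18.0 kcal/mol for the barrier in electronic energy above the minimum at the reactant end of the path at B3LYP-D3(BJ)/def2-SVP in the gas phase was 8.2 kcal/mol too low.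

Look again at B9 and its two carbons, C8 and C2. 98% into the stretch of the path in which the bonds change, the electronic energy at B3LYP-D3(BJ)/def2-SVP in the gas phase stands at 13.7 kcal/mol above the minimum at the reactant end of the path; B9-C8 is 1.58 Å long (bond order 0.93), B9-C2 is 2.64 Å long (0.10). At 98% of that stretch the path is not yet at its end: the energy there lies 7.6 kcal/mol above the minimum at the product end of the path. The calculation finds a reaction energy of 6.1 kcal/mol in electronic energy between the minima at the two ends of the path at B3LYP-D3(BJ)/def2-SVP in the gas phase.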